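`COC(=O)[C:5]1=[C:6](c2ccccc2)[CH2:7][O:3][C:8](=O)[CH2:1]1`

The methyl ester group sits on C5 of `COC(=O)[C:5]1=[C:6](c2ccccc2)[CH2:7][O:3][C:8](=O)[CH2:1]1`, and the phenyl group sits on C6; these two atoms are the ends of the ring's one carbon-carbon double bond. Next to C6 lies the methylene carbon C7, which carries the ring oxygen O3. Next to C5 lies the methylene carbon C1, which carries the carbonyl carbon C8. O3 and C8 are joined to each other, so the ring is a six-membered lactone, with the double bond across from the O3-C8 link.

What becomes of this ring? The step as drawn is `COC(=O)[C:5]1=[C:6](c2ccccc2)[CH2:7][O:3][C:8](=O)[CH2:1]1>>COC(=O)[C:5]([C:6](c1ccccc1)=[CH2:7])=[CH2:1].O=[C:8]=[O:3]`. The ring opens into two molecules: O3 and C8, with the carbonyl oxygen, leave as carbon dioxide, and the four carbons C1, C5, C6 and C7 remain as the diene `C=C(C(=C)c1ccccc1)C(=O)OC`.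

Which bonds must break for that? Two bonds break, both at the ends of the departing unit. C1-C8 breaks, and C7-O3 breaks. Each starts from a methylene carbon that stands next to the double bond of the ring.

And the other ring bonds? C1-C5 rises to a double bond, and C6-C7 rises to a double bond. C5-C6 drops to a single bond, and it then links the two double bonds of the diene. O3-C8 rises to a double bond, the second carbon-oxygen double bond of carbon dioxide. No bond of the ring stays as drawn, and all of these changes belong to the same step.

Where do the groups end up? The methyl ester group stays on C5 and the phenyl group stays on C6, on the two inner carbons of the diene. C1 and C7 become its methylene ends.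

How high does the calculation put this step?

Energies are electronic, at B3LYP-D3(BJ)/def2-SVP; the barrier is counted from the minimum at the reactant end of the path; each number in a solvent rests on single points at the gas-phase geometries and is set against the gas phase; 0.5 kcal/mol or less counts as about the same. For the opening of the ring, the calculation finds a barrier of 43.8 kcal/mol in the gas phase.

For acetonitrile, the conductor-like model lowers the barrier by 1.6 kcal/mol; SMD lowers it by 1.3 kcal/mol. For toluene, the conductor-like model lowers the barrier by 0.8 kcal/mol; SMD lowers it by 0.4 kcal/mol: the second counts as about the same as in the gas phase. Of the two solvents in the conductor-like model, acetonitrile gives the lower barrier, by 0.8 kcal/mol.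

By charge is meant the IAO charge. The labelled atoms are the ring atoms as drawn, C1, C5, C6, C7, C8 and O3: C1-C8 breaks, C7-O3 breaks, C1-C5 rises to a double bond, C6-C7 rises to a double bond, O3-C8 rises to a double bond, and C5-C6 drops to a single bond. At the transition state the labelled atoms bear 0.14 e more charge, signs aside, than at the reactant end of the path. Take 100 steps computed alike whose labelled atoms bear over 0.10 e more charge, signs aside, at the transition state: acetonitrile in the conductor-like model lowers the barrier in 71 of them, leaves it about the same in 20 and raises it in 9; this step is among the 71 with the lower barrier; in SMD acetonitrile lowers this step's barrier.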